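`CC(C)O[C:5](=[O:1])[CH2:3][Si:9](C)(C)C>>CC(C)O[C:5]([O:1][Si:9](C)(C)C)=[CH2:3]`

`C[Si:9](C)(C)[CH2:3][C:5](C1CC1)=[O:1]>>C[Si:9](C)(C)[O:1][C:5](C1CC1)=[CH2:3]`

The two reactions shown share their class: either one, taken from left to right as drawn, is a 1,3-shift of a silyl group from carbon to oxygen.

A single group separates the two structures: the isopropoxy member carries an isopropoxy group on C5, and the cyclopropyl member carries a cyclopropyl group on C5. The left-hand side of the isopropoxy member is an ester. Its C5 is doubly bonded to O1, is joined through an oxygen to the isopropyl unit, and is singly bonded to C3, the methylene carbon that bears the trimethylsilyl group through Si9. The left-hand side of the cyclopropyl member is a ketone with the silyl-bearing methylene carbon C3 on C5, and a ring carbon of the cyclopropyl group is attached to C5. Each right-hand side has the trimethylsilyl group on O1 and a methylene end at C3. The new bond on the right-hand sides is Si9-O1, and Si9-C3 is lost. C5-O1 drops to a single bond, and C3-C5 rises to a double bond. On both sides of each reaction, the changed group stands directly on C5, an atom whose bonds change. Si9 stands two bonds from C5 on the left-hand side, through C3, and two bonds from C5 on the right-hand side, through O1.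

A reaction energy is, for both members, the difference between the reactant and the product, each at its lowest located minimum, left-hand side subtracted from right-hand side; reaction energies are ranked with their signs, the more negative being the lower, and not ranked at 1.0 kcal/mol or less apart; the four numbers rest on the structures optimised at B3LYP-D3(BJ)/def2-SVP, on which the harmonic frequencies are computed at the same level; the reaction energies compared come from the single level B3LYP-D3(BJ)/def2-SVP, for the gas phase; the conditions behind a free energy are an ideal gas at 1 atm for each molecule, and 298.15 K.

For the reaction energy in electronic energy the calculation returns 5.7 kcal/mol for the isopropoxy member and -5.8 kcal/mol for the cyclopropyl member: a difference of 11.5 kcal/mol, and the cyclopropyl member lies lower.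

In free energy the isopropoxy member shows a reaction energy of 5.0 kcal/mol, the cyclopropyl member one of -6.1 kcal/mol; the two differ by 11.1 kcal/mol, with the cyclopropyl member the lower.

The difference, the cyclopropyl member's reaction energy less the isopropoxy member's, is itself a reaction energy: that of a formal exchange, the cyclopropyl member's reaction run forwards and the isopropoxy member's run backwards.

The isopropoxy member's reaction energy shifts by -0.7 kcal/mol between electronic energy and free energy; the cyclopropyl member's shifts by -0.3 kcal/mol; that takes the difference from -11.5 kcal/mol to -11.1 kcal/mol: a change of 0.4 kcal/mol.

For this class the count runs over 196 pairs, which draw on 185 reactions: this change of the kind of energy shifts a reaction energy by 0.5 kcal/mol and the difference within a pair by 0.6 kcal/mol, median sizes; in eight pairs out of ten the difference changes by at most 1.2 kcal/mol; a lower member can be named in electronic energy in 145 pairs: in free energy the same member is lower in 136, the other in none, and the call is too close in 9; this pair is part of that count.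

If a further pair from the class is to be judged, no correction is applied: the difference in electronic energy is taken over in free energy, and eight times out of ten that misses by 1.2 kcal/mol or less; the lower member stays the lower in 136 of 145 pairs that can be ranked; single reaction energies are shifted no more than differences in this class: 0.5 kcal/mol against 0.6 kcal/mol in the median; whether the harmonic treatment is right in itself, these counts do not say.

Held against that rule, this pair's difference changes by 0.4 kcal/mol, within the rule's 1.2 kcal/mol; and the cyclopropyl member keeps the lower reaction energy from electronic energy to free energy.

How often such an estimate holds was counted on some computed cases of the class; for further cases it may hold less often.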